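`C[C@@H]1[C@@H](C=O)[C@@H:2]2[CH:1]=[N:5][C@H:8]1[N:6]=[N:3]2>>C[C@@H]1[C@@H](C=O)[CH:2]=[CH:1][N:5]=[CH:8]1.[N:3]#[N:6]`

`C[C@@H]1[C@@H](CO)[C@@H:2]2[CH:1]=[N:5][C@H:8]1[N:6]=[N:3]2>>C[C@@H]1[C@@H](CO)[CH:2]=[CH:1][N:5]=[CH:8]1.[N:3]#[N:6]`

The two reactions shown share their class: either one, taken from left to right as drawn, is a retro-Diels-Alder loss of dinitrogen from the bridged adduct of an azine and an alkene or allene.

The single change between the two structures is one group: the formyl member, drawn first, carries a formyl group at the position where the hydroxymethyl member, drawn second, carries a hydroxymethyl group. The left-hand side of each reaction is one bicyclic molecule, in which the bridgeheads C2 and C8 are linked by three bridges of two atoms each: C1 with N5, N3 with N6, and a pair of unlabelled ring carbons, one of which bears the changed group. The right-hand side is two molecules: a six-membered ring with N5 as its one nitrogen atom, and dinitrogen, made up of N3 and N6. In both members C2-N3 breaks and N6-C8 breaks. C2-C1 rises to a double bond, C8-N5 rises to a double bond, N3-N6 rises to a triple bond, and N5-C1 drops to a single bond. On the left-hand side the changed group stands next to an atom whose bonds change, on the unlabelled ring carbon bonded to C2. On the right-hand side it stands on that same carbon, with C2 now an end of the C2-C1 double bond.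

A reaction energy is, for both members, the difference between the separate, relaxed molecules of the two sides, left-hand side subtracted from right-hand side; the reaction energies compared come from the single level B3LYP-D3(BJ)/def2-SVP, for the gas phase; the structures of reactants and products were optimised once, at B3LYP-D3(BJ)/def2-SVP, and their harmonic frequencies come from that level too; lower means more negative or less positive, and a lower member is named only where the two differ by more than 1.0 kcal/mol; in the free energies the temperature is 298.15 K and each molecule is an ideal gas at 1 atm; two product molecules have more free motion than the one reactant had, and only the free energy counts that gain of entropy.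

The formyl member's reaction energy in electronic energy amounts to -30.9 kcal/mol, the hydroxymethyl member's to -28.8 kcal/mol, so that the formyl member lies 2.1 kcal/mol lower.

In free energy the reaction energy of the formyl member is -46.2 kcal/mol and that of the hydroxymethyl member -44.4 kcal/mol: a difference of 1.8 kcal/mol, and the formyl member lies lower.

On paper, the hydroxymethyl member's reaction forwards and the formyl member's backwards add up to an exchange, whose energy is the hydroxymethyl member's reaction energy less the formyl member's.

On going from electronic energy to free energy the reaction energy of the formyl member shifts by -15.3 kcal/mol, the one of the hydroxymethyl member by -15.6 kcal/mol; the difference between the two changes by 0.3 kcal/mol, from +2.1 kcal/mol to +1.8 kcal/mol.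

For this class the count runs over 416 pairs, which draw on 385 reactions: one reaction energy shifts by 15.3 kcal/mol and a pair's difference by 0.2 kcal/mol (median sizes); in eight pairs out of ten the difference changes by 0.4 kcal/mol at most; of 191 pairs with a lower member in electronic energy, that member is still the lower in free energy in 174, the other one in none, and the call is too close in 17; this pair was itself counted for the class.

If a pair is a new one of this class, estimate the difference in free energy by the one in electronic energy; eight times out of ten the two lie within 0.4 kcal/mol; of the 191 ranked pairs the ranking survives in 174; one reaction energy alone shifts by 15.3 kcal/mol in the median, at least double the 0.2 kcal/mol of a difference; the accuracy of the harmonic treatment is not what these counts test.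

This pair: a change of 0.3 kcal/mol in the difference, within the 0.4 kcal/mol that covers eight pairs in ten; the formyl member stays the lower member, in electronic energy and in free energy.

How often such an estimate holds was counted on some computed cases of the class; for further cases it may hold less often.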